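We change one group and nothing else: the ethoxy group of the ethoxy member becomes the isopropyl group of the isopropyl member, on the same ring carbon. Let us put both reactants on the board, the ethoxy one as `CCOc1cc2c(C(=O)[O-])noc2cc1F` and the isopropyl one as `CC(C)c1cc2c(C(=O)[O-])noc2cc1F`. Now we draw the step for the ethoxy member with labels on the reacting atoms: `CCOc1cc2[c:7]([C:6](=[O:2])[O-:8])[n:4][o:1][c:5]2cc1F>>CCOc1cc([C:7]#[N:4])[c:5]([O-:1])cc1F.[C:6](=[O:2])=[O:8]`. The isopropyl member is drawn the same way, with its own group in place.

Reading the drawing, we see two bonds break. C6-C7 breaks and C6 leaves as carbon dioxide. N4-O1 breaks and the ring holding nitrogen and oxygen opens. C7 and N4 end as the cyano group, and O1 ends as a negatively charged oxygen on C5.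

Where does the varied group stand relative to all this? Its ring carbon carries no label, and its two ring neighbours carry none either. One neighbour bears the fluorine. Walking round the benzene ring from that carbon, we reach C5 on the opposite side, three bonds away in either direction.

Two questions are open. Does a change at that carbon reach the barrier at all? And does anything show up in the breaking bonds or in the charges on the reacting atoms?

We take the barrier to begin with. For the energies, what follows is electronic energy at ωB97M-V/def2-TZVP on geometries from B3LYP-D3(BJ)/ma-def2-SVP (with p functions on hydrogen) in a conductor-like polarizable continuum model of acetonitrile, with each barrier counted from the reactant at its lowest located minimum, wherever nothing else is named; the geometries were optimised in that medium too. Going across the pair, from the isopropyl member to the ethoxy member the barrier in electronic energy above the reactant at its lowest located minimum at ωB97M-V/def2-TZVP//B3LYP-D3(BJ)/ma-def2-SVP (with p functions on hydrogen) in a conductor-like polarizable continuum model of acetonitrile goes up by 1.3 kcal/mol, from 27.8 kcal/mol to 29.1 kcal/mol.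

Next we stand at each transition state. O1 sits on C5, across the ring from the varied group, and the bond to ask about is N4-O1. Then comes C6-C7, on the other side of the five-membered ring. How long is each bond, and what charge sits on the atoms at its ends? For the language of charge and progress, charges are IAO charges and bond orders are Wiberg bond orders in the IAO basis, at B3LYP-D3(BJ)/ma-def2-SVP (with p functions on hydrogen). Setting the two saddle points side by side, the two members are about the same in the C6-C7 distance, the N4-O1 distance, the charge on C6, the charge on C7, the charge on N4 and the charge on O1, all at the transition state.

How do the two breaking bonds stand against each other within each member? N4-O1 is further along than C6-C7 at the transition state of the ethoxy member, and at the transition state of the isopropyl member, C6-C7 is less advanced than N4-O1. Where along the path does the saddle point stand? Here the transition state is central in both members.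

And where does each step end, once the carbon dioxide has gone? The ethoxy member comes to a reaction energy of -23.0 kcal/mol in electronic energy between the separate, relaxed molecules of the two sides at ωB97M-V/def2-TZVP//B3LYP-D3(BJ)/ma-def2-SVP (with p functions on hydrogen) in a conductor-like polarizable continuum model of acetonitrile for the ethoxy member. The isopropyl member comes to a reaction energy of -24.0 kcal/mol in electronic energy between the separate, relaxed molecules of the two sides at ωB97M-V/def2-TZVP//B3LYP-D3(BJ)/ma-def2-SVP (with p functions on hydrogen) in a conductor-like polarizable continuum model of acetonitrile for the isopropyl member.

Last on the board, the barrier in electronic energy above the reactant at its lowest located minimum at B3LYP-D3(BJ)/ma-def2-SVP (with p functions on hydrogen) in a conductor-like polarizable continuum model of acetonitrile for the ethoxy member, 21.4 kcal/mol, is higher than that for the isopropyl member, 20.0 kcal/mol.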